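`CO/[CH:3]=[CH:7]/[CH:8]=[CH:9]/C.N#C[C:5]#[CH:4]`

A methoxy group sits on C3 and a methyl group on C9, the two end carbons of the diene `CO/[CH:3]=[CH:7]/[CH:8]=[CH:9]/C`; C7 and C8 lie between them and each bears one hydrogen. C7-C3 and C9-C8 are both drawn as trans double bonds. In the alkyne `N#C[C:5]#[CH:4]`, C5 carries the cyano group and C4 carries one hydrogen. Each end of the diene therefore has one substituent and one hydrogen, while the alkyne has a substituent at one end alone. The reaction as drawn is `CO/[CH:3]=[CH:7]/[CH:8]=[CH:9]/C.N#C[C:5]#[CH:4]>>CO[C@@H:3]1[CH:7]=[CH:8][C@H:9](C)[C:5](C#N)=[CH:4]1`. As drawn, from left to right, this step is a Diels-Alder reaction with an alkyne as the dienophile.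

Two bonds form. C9-C5 joins the methyl-bearing end of the diene to the cyano-bearing alkyne carbon, and C3-C4 joins the methoxy-bearing end to the alkyne carbon with the hydrogen. At the saddle point, the reacting atoms C3, C7, C8, C9, C5 and C4 form a ring of six atoms. Within the diene, C7-C3 drops to a single bond, C9-C8 drops to a single bond, and C8-C7 rises to a double bond. In the alkyne, C5-C4 drops from a triple to a double bond. No bond breaks outright, and every atom of both reactants ends up in one molecule.

New in the product `CO[C@@H:3]1[CH:7]=[CH:8][C@H:9](C)[C:5](C#N)=[CH:4]1` is a six-membered carbon ring with two double bonds. C3 is now a saturated ring carbon bearing the methoxy group and a hydrogen, and C9 is a saturated ring carbon bearing the methyl group and a hydrogen. Both are drawn as stereocentres. C5 bears the cyano group and C4 its hydrogen, and these two carbons are now joined as an alkene within the ring.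

Electronic energies in the gas phase, barriers from the separated molecules; both levels on geometries from B3LYP-D3(BJ)/def2-SVP. +6.7 kcal/mol: by so much this step's barrier moves from B3LYP-D3(BJ)/def2-SVP, 11.8 kcal/mol, to ωB97M-V/def2-TZVP, 18.5 kcal/mol. Among the 78 steps of its class computed alike the median move is +5.5 kcal/mol; between +3.9 kcal/mol and +7.8 kcal/mol lie eight of ten: this step lies inside that span. In eight of ten or more of these steps the class's median, added to the barrier at B3LYP-D3(BJ)/def2-SVP, gave the barrier at ωB97M-V/def2-TZVP to within 2.3 kcal/mol: on a next step of the class computed alike allow for that much. On this step itself 11.8 kcal/mol with the median added gives 17.3 kcal/mol, 1.2 kcal/mol from the 18.5 kcal/mol at ωB97M-V/def2-TZVP: within that allowance.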